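Let us begin with what you can see in the drawings, before any calculation enters the room. The dipole is `[O-:5][N+:1]#[C:2]Cl`. Its carbon C2 carries a chlorine atom, N1 carries the positive formal charge, and O5 carries the negative one. Now look at the alkene partner, written here for the cyanomethyl member: `N#CCOC(=O)[CH:6]=[CH2:8]`. C8 is a bare methylene end, and C6 bears the ester group.

What has to happen? Here is the whole reaction for that member: `Cl[C:2]#[N+:1][O-:5].N#CCOC(=O)[CH:6]=[CH2:8]>>N#CCOC(=O)[C@H:6]1[O:5][N:1]=[C:2](Cl)[CH2:8]1`. Two bonds form, C2-C8 and O5-C6, while N1-C2 drops from a triple to a double bond and C8-C6 drops to a single bond. At the transition state the reacting atoms make a ring of five atoms: C2, N1, O5, C6 and C8. The chlorine stays on C2 and the ester group stays on C6, as you can see in the product `N#CCOC(=O)[C@@H]1CC(Cl)=NO1`. All four members share this change.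

So what differs? One group, and you have to walk to reach it. From C6 you step to the carbonyl carbon, from there to the ester oxygen, and on that oxygen you meet the group that varies. None of the five ring atoms carries it. The four partners are `C=CC(=O)OCC#N` with its cyanomethyl group, `C=CCOC(=O)C=C` with its allyl group, `C=CC(=O)OC(C)C` with its isopropyl group and `C=CC(=O)Oc1ccccc1` with its phenyl group.

How would you sort them by eye? Three of them put a saturated carbon on the ester oxygen, and the phenyl member puts a ring carbon there. Among those three, the cyanomethyl and allyl members have a methylene on the oxygen, with a cyano group or a vinyl end beyond it. The isopropyl member has a carbon bearing two methyl groups.

What would someone predict from these drawings alone? The forecaster reasoned that the alkene would accept electron density in the productive interaction. It reasoned that a stronger pull of the ester on the double bond should give a lower barrier. The forecaster judged that the isopropyl group would be the best donor through the oxygen and would give the highest barrier. The allyl group was thought to be a slightly weaker donor. The forecaster expected that the phenyl ring would tie up the oxygen lone pair and leave the alkene more activated. It argued that the cyanomethyl group would deplete the ester most strongly through the nitrile and would give the lowest barrier. The expected order of rising barriers would therefore be cyanomethyl, phenyl, allyl, isopropyl.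

Before any energy, the ground rules: the level is ωB97M-V/def2-TZVP//B3LYP-D3(BJ)/def2-SVP in the gas phase and the energies are given in electronic energy, unless something else is named; a barrier is counted from the separated molecules.

Now the barriers. The blind forecast that the barriers would rise in the order the cyanomethyl member, the phenyl member, the allyl member and the isopropyl member stays open: the calculation does not settle it: in rising order of the barrier in electronic energy above the separated molecules at ωB97M-V/def2-TZVP//B3LYP-D3(BJ)/def2-SVP in the gas phase: the phenyl member, 5.2 kcal/mol, and the allyl member, 5.8 kcal/mol, and the cyanomethyl member, 5.8 kcal/mol, and the isopropyl member, 6.1 kcal/mol, about the same.

How wide is the spread? In the calculation it comes out as a range of 0.9 kcal/mol between the lowest and the highest value of the barrier in electronic energy above the separated molecules at ωB97M-V/def2-TZVP//B3LYP-D3(BJ)/def2-SVP in the gas phase in the series. Beside it stands a range of 0.6 kcal/mol between the lowest and the highest value of the barrier in electronic energy above the separated molecules at B3LYP-D3(BJ)/def2-SVP in the gas phase in the series.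

Does the reaction energy change from member to member? In rising order of the reaction energy in electronic energy between the separate, relaxed molecules of the two sides at ωB97M-V/def2-TZVP//B3LYP-D3(BJ)/def2-SVP in the gas phase: the allyl member, -58.7 kcal/mol, and the isopropyl member, -58.2 kcal/mol, and the phenyl member, -58.1 kcal/mol, about the same; the cyanomethyl member, -56.9 kcal/mol.

Next you step inside the saddle points, and for that you need one convention: charges are IAO charges and bond orders are Wiberg bond orders in the IAO basis, at B3LYP-D3(BJ)/def2-SVP. Where on the path do they sit? The transition state is early in all four members. The two forming bonds have made 21% of their change in bond order on average at the transition state of the cyanomethyl member, and the two forming bonds have made 21% of their change in bond order on average at the transition state of the allyl member. The two forming bonds have made 21% of their change in bond order on average at the transition state of the isopropyl member, and the two forming bonds have made 21% of their change in bond order on average at the transition state of the phenyl member.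

What about the distance across one of the new bonds? Measure C2-C8 and you find a C2-C8 distance of 2.24 Å at the transition state of the cyanomethyl member, a C2-C8 distance of 2.26 Å at the transition state of the allyl member and a C2-C8 distance of 2.25 Å at the transition state of the isopropyl member. Next to these stands a C2-C8 distance of 2.24 Å at the transition state of the phenyl member.

And the charge on the methylene end? You read -0.25 e on C8 at the transition state of the cyanomethyl member, -0.26 e on C8 at the transition state of the allyl member and -0.26 e on C8 at the transition state of the isopropyl member. The fourth value is -0.26 e on C8 at the transition state of the phenyl member.

Now go to the oxygen of the dipole. There you read -0.29 e on O5 at the transition state of the cyanomethyl member, -0.30 e on O5 at the transition state of the allyl member and -0.29 e on O5 at the transition state of the isopropyl member. The fourth value is -0.29 e on O5 at the transition state of the phenyl member.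

One last question for you: how evenly do the bonds change? The calculation has a synchronicity of 0.78 at the transition state of the cyanomethyl member, a synchronicity of 0.78 at the transition state of the phenyl member and a synchronicity of 0.79 at the transition state of the isopropyl member, and beside them a synchronicity of 0.80 at the transition state of the allyl member.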